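Look at the two reactions as they are drawn before you think about any energy. The aldehyde `CC=O` is the same in both. Its partner is `C/[CH:3]=[CH:9]\N` in the methyl member and `N/[CH:9]=[CH:3]\N` in the amino member. In each partner C9 carries an amino group. What sits on C3? A methyl group in one case, a second amino group in the other. The whole methyl reaction is `C[CH:1]=[O:7].C/[CH:3]=[CH:9]\N>>C[C@H:1]1[O:7][C@@H:9](N)[C@H:3]1C`. C1-C3 forms and O7-C9 forms, and a ring of four atoms closes. The varied group therefore stands directly on an atom that gains a bond.

What would you guess from the structures alone? The forecaster reasoned that C3 attacks C1 as a nucleophile while O7 would take up negative charge and C9 positive charge. It reasoned that a second amino group should push the filled orbital of the alkene up and should make C3 the better nucleophile. The forecaster thought that the hydrogens on that nitrogen could turn toward O7 and steady its growing charge. It expected the inductive pull of the extra nitrogen to work against this, and it expected part of the contact with O7 to exist already in the complex. The forecaster concluded that the amino member should have the easier climb, by a moderate margin.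

Now you need energies, and here energies are given in electronic energy at ωB97M-V/def2-TZVP//B3LYP-D3(BJ)/def2-SVP in the gas phase, unless something else is named, and a barrier is counted from the complex of the two partners. On the order of the two: the blind forecast that the amino member would have the lower barrier holds: the barrier in electronic energy above the complex of the two partners at ωB97M-V/def2-TZVP//B3LYP-D3(BJ)/def2-SVP in the gas phase for the methyl member, 36.4 kcal/mol, is higher than that for the amino member, 33.8 kcal/mol. How wide is the gap? The calculation gives that the barrier in electronic energy above the complex of the two partners at ωB97M-V/def2-TZVP//B3LYP-D3(BJ)/def2-SVP in the gas phase of the amino member lies 2.6 kcal/mol below that of the methyl member. On its size: the blind forecast of 2.5 kcal/mol for the gap by which the amino member would lie below the other, both barriers taken in electronic energy above the complex of the two partners at ωB97M-V/def2-TZVP//B3LYP-D3(BJ)/def2-SVP in the gas phase, came out 0.1 kcal/mol too small, which counts as a hit.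

Turn to the transition states, and note that bond orders are Wiberg bond orders in the IAO basis, at B3LYP-D3(BJ)/def2-SVP. The group stands on C3. C1-C3 is the bond to ask about at once. In the calculation the share of its change in bond order that C1-C3 has made at the transition state of the methyl member, 69%, is smaller than that at the transition state of the amino member, 80%. What of the other new bond? For O7-C9 the calculation finds that the share of its change in bond order that O7-C9 has made at the transition state of the methyl member, 20%, and that at the transition state of the amino member, 15%, are about the same. Within each member, C1-C3 is further along than O7-C9 at the transition state of the methyl member, and at the transition state of the amino member, O7-C9 is less advanced than C1-C3. As to the place on the path, the calculation finds that the transition state is central in both members. At the end of the step, the calculation gives that the reaction energy in electronic energy between the minima at the two ends of the path at ωB97M-V/def2-TZVP//B3LYP-D3(BJ)/def2-SVP in the gas phase for the amino member, -3.1 kcal/mol, is higher than that for the methyl member, -7.0 kcal/mol.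

The distances remain. For the oxygen end the calculation gives that O7-C9 at the transition state of the methyl member, 2.33 Å, is shorter than that bond at the transition state of the amino member, 2.57 Å. For the carbon end it gives that C1-C3 at the transition state of the methyl member, 1.74 Å, is longer than that bond at the transition state of the amino member, 1.66 Å. Which C1-C3 distance goes with the lower barrier? In this pair the lower barrier in electronic energy above the complex of the two partners at ωB97M-V/def2-TZVP//B3LYP-D3(BJ)/def2-SVP in the gas phase goes with the shorter C1-C3 distance at the transition state.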